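`O[C@H:5]1[CH2:1][C@H:4]2O[C@@H:9]12`

The bonds to be made and broken lie among the labelled atoms C1, C4, C5 and C9 of `O[C@H:5]1[CH2:1][C@H:4]2O[C@@H:9]12>>O/[CH:5]=[CH:9]\O[CH:4]=[CH2:1]`. This step is classed by the bonds that change in it: two carbon-carbon bonds break and two carbon-carbon single bonds become double bonds; the other members are steps that start from one molecule, taken from two public data sets and computed anew, that share this pattern. The class takes in which changing bonds share an atom and leaves out all else in a structure; in size the members go up to 10 non-hydrogen atoms. The reactant is a bicyclic alcohol built on a ring of four carbons, joined in the order C5, C1, C4, C9. An oxygen bridges C4 and C9, closing a second ring of three atoms on the C4-C9 edge. C5 carries the hydroxyl group and one hydrogen, C1 is a methylene carbon, and C4 and C9 each carry one hydrogen beside the bridging oxygen. C5, C4 and C9 are drawn as stereocentres. Round the ring of carbons the changes alternate: C5-C1 breaks, C5-C9 rises to a double bond, C4-C9 breaks and C1-C4 rises to a double bond. The reacting atoms C1, C4, C5 and C9 form a ring of four atoms at the saddle point. The product is an open chain with two new double bonds and no ring. C5 now bears the hydroxyl group and C9 the oxygen, drawn cis across the C5-C9 double bond, and that oxygen links C9 to C4, the inner carbon of a terminal C1-C4 double bond. In this class one molecule passes through the saddle point; its barriers here are measured from the minimum at the reactant end of the path, at B3LYP-D3(BJ)/def2-SVP, gas phase, on that level's own geometries and harmonic frequencies. The zero-point energy is the vibrational energy left at absolute zero; the saddle point's share less the starting point's is added to the electronic barrier. This step has an electronic barrier of 73.1 kcal/mol; with zero-point energy it stands at 69.6 kcal/mol: a correction of -3.5 kcal/mol. Four in five of 63 counted steps of the class show a correction from -4.4 kcal/mol to -2.0 kcal/mol, median -3.1 kcal/mol; this step's correction lies inside that range. For a further step of the class: its electronic barrier less 3.1 kcal/mol, margin 1.3 kcal/mol: enough in at least four of five counted steps. What the median correction gives here, 70.0 kcal/mol, misses the computed 69.6 kcal/mol by 0.4 kcal/mol: inside the margin.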